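Draw the two partners side by side and start with what hangs on the reacting carbons. The diene is `Br/[CH:7]=[CH:5]/[CH:9]=[CH2:4]`. Its chain runs C4, C9, C5, C7. C4 is a bare methylene end, C9 and C5 are the two inner carbons with one hydrogen each, and C7 carries the bromine. One end of the diene is substituted and the other end is bare. The drawing puts the bromine and C9 on opposite sides of the double bond between C7 and C5. The alkene partner is `CN1C(=O)[CH:1]=[CH:6]C1=O`. C1 and C6 are the two alkene carbons of a five-membered ring, each one joined to a carbonyl group, and the two carbonyl groups meet at a nitrogen that bears a methyl group.

The labelled reaction is `Br/[CH:7]=[CH:5]/[CH:9]=[CH2:4].CN1C(=O)[CH:1]=[CH:6]C1=O>>CN1C(=O)[C@H:1]2[CH2:4][CH:9]=[CH:5][C@@H:7](Br)[C@H:6]2C1=O`. C4-C1 forms and C7-C6 forms, and these two new bonds close a six-membered ring fused to the five-membered one. C9-C5 rises to a double bond. C4-C9 drops to a single bond, C5-C7 drops to a single bond, and C1-C6 drops to a single bond. The carbon-bromine bond stays as it is, and the carbonyl groups and the nitrogen stay outside the reacting atoms. Three stereocentres appear, at C1, C6 and C7. C7 starts on a double bond and ends as a ring carbon with the bromine, a hydrogen, C5 and C6 around it.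

The bonds give no fork here, since both paths make and break the same ones. On both paths the reacting atoms form a ring of six atoms at the transition state. The paths go by the names endo and exo. The endo path ends at `CN1C(=O)[C@@H:6]2[C@H:7](Br)[CH:5]=[CH:9][CH2:4][C@@H:1]2C1=O` and the exo path ends at `CN1C(=O)[C@H:6]2[C@H:1]([CH2:4][CH:9]=[CH:5][C@@H:7]2Br)C1=O`. Laid over each other through the labels, the two products differ in the configuration at C7 and in nothing else.

The forecaster expected that the endo path would have the lower barrier. The forecaster reasoned that the carbonyl carbons would make favourable contact with the inner carbons C5 and C9 on that path. It thought that the lone pairs of the bromine could also interact well with the carbonyl region. The forecaster thought that the rigid ring would hold the carbonyl groups well aligned. The forecaster argued that the exo path would lose those contacts. The forecaster judged that the bromine would trim the margin through repulsion with a carbonyl oxygen.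

Unless something else is named, an energy here is an electronic energy at ωB97M-V/def2-TZVP on geometries from B3LYP-D3(BJ)/def2-SVP in the gas phase, and a barrier is counted from the separated molecules. For the two barriers, the blind forecast that the endo path would have the lower barrier holds: the barrier in electronic energy above the separated molecules at ωB97M-V/def2-TZVP//B3LYP-D3(BJ)/def2-SVP in the gas phase on the exo path, 16.3 kcal/mol, is higher than that on the endo path, 13.2 kcal/mol. The blind forecast of 1.5 kcal/mol for the gap by which the endo path would lie below the other, both barriers taken in electronic energy above the separated molecules at ωB97M-V/def2-TZVP//B3LYP-D3(BJ)/def2-SVP in the gas phase, came out 1.6 kcal/mol too small, which counts as a hit.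

Side by side, the endo path is favoured over the exo path, of the paths computed, and the barrier in electronic energy above the separated molecules at ωB97M-V/def2-TZVP//B3LYP-D3(BJ)/def2-SVP in the gas phase of the endo path lies 3.1 kcal/mol below that of the exo path.

What do the two transition states look like? By bond order is meant the Wiberg bond order in the IAO basis, by charge the IAO charge, at B3LYP-D3(BJ)/def2-SVP. On the position along the path, the transition state is early in both paths. Looking at bonds and charges, the two paths are about the same in the mean share of their change in bond order that the two forming bonds have made, the charge on C4, the charge on C7, the charge on C1, the charge on C6 and the synchronicity, all at the transition state.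

Two other comparisons remain, one at the product end and one on the method. At the product end, where the two structures differ at C7, the reaction energy in electronic energy between the separate, relaxed molecules of the two sides at ωB97M-V/def2-TZVP//B3LYP-D3(BJ)/def2-SVP in the gas phase on the endo path, -50.3 kcal/mol, is higher than that on the exo path, -52.3 kcal/mol. The method behind the geometries gives barriers of its own, and the barrier in electronic energy above the separated molecules at B3LYP-D3(BJ)/def2-SVP in the gas phase on the endo path, 6.2 kcal/mol, is lower than that on the exo path, 9.3 kcal/mol.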